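Let me begin with what the forecaster had in front of it. It could see the structures, the bonds that change, the level and the medium, and it could see none of the calculation's numbers. Look at the reactant with it: `COC(=O)[C@@H]1C[C@H:4]2[N:8]=[N:7][C@:1]1(C)[N:5]=[N:6]2`. You have two bridgehead carbons, C1 and C4. C1 carries a methyl group and is bonded to N5 and N7. C4 carries a hydrogen and is bonded to N6 and N8. Three bridges link these two carbons. One is the N5-N6 double bond, one is the N8-N7 double bond, and the third is a pair of carbons. Notice that the ester group sits on the carbon next to C1, and the methylene group stands next to C4.

What has to happen? C1-N5 breaks and N6-C4 breaks, and the N5-N6 unit leaves as dinitrogen. In the same step N5-N6 rises to a triple bond, C1-N7 rises to a double bond, C4-N8 rises to a double bond and N8-N7 drops to a single bond. What remains is the six-membered ring `COC(=O)[C@@H]1CC=NN=C1C`. The drawing tells you nothing about how high the climb is, or how far these bonds have moved at its top. That has to be reasoned out.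

How did the forecaster go about it? The forecaster reasoned that the driving force would be very large, since a conjugated ring and a very stable dinitrogen molecule would take the place of the reactant. It reasoned that so large a driving force would put the transition state early on the path. Both breaking bonds would then be partially broken single bonds at that point. The two bridgeheads should differ. The forecaster argued that quaternary C1 would tolerate partial radical or cationic character better than C4. It expected C1-N5 to be the longer of the two breaking bonds. The forecaster judged that the same driving force would hold the barrier down, and it guessed a value for the barrier and for each length.

Now turn to the calculation. One convention comes here, ahead of any energy: what follows is electronic energy at B3LYP-D3(BJ)/def2-SVP in the gas phase wherever nothing else is named, with each barrier counted from the reactant at its lowest located minimum. How far apart do the two sides lie? The calculation arrives at a reaction energy of -33.6 kcal/mol in electronic energy between the separate, relaxed molecules of the two sides at B3LYP-D3(BJ)/def2-SVP in the gas phase.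

And the barrier? Take it one reading at a time. One reading is a 12.5 kcal/mol barrier in electronic energy above the reactant at its lowest located minimum at ωB97M-V/def2-TZVP//B3LYP-D3(BJ)/def2-SVP in the gas phase. Another is a 12.0 kcal/mol barrier in electronic energy above the reactant at its lowest located minimum at PBE0-D3(BJ)/def2-TZVP//B3LYP-D3(BJ)/def2-SVP in the gas phase. A third is a 9.2 kcal/mol barrier in electronic energy above the reactant at its lowest located minimum at B3LYP/6-31G(d)//B3LYP-D3(BJ)/def2-SVP in the gas phase. The reference figure of this case is a 9.3 kcal/mol barrier in electronic energy above the reactant at its lowest located minimum at B3LYP-D3(BJ)/def2-SVP in the gas phase. The blind forecast of 15.0 kcal/mol for the barrier in electronic energy above the reactant at its lowest located minimum at B3LYP-D3(BJ)/def2-SVP in the gas phase was 5.7 kcal/mol too high.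

Does a surrounding medium move that barrier? Going from the gas phase to the SMD (solvation model based on density) continuum model of acetonitrile at B3LYP-D3(BJ)/def2-SVP, in electronic energy, moves the barrier, counted from the reactant at its lowest located minimum, by 0.4 kcal/mol, which counts as about the same. Going from the gas phase to the SMD (solvation model based on density) continuum model of toluene at B3LYP-D3(BJ)/def2-SVP, in electronic energy, moves the barrier, counted from the reactant at its lowest located minimum, by 0.2 kcal/mol, which counts as about the same.

Now take the two bonds that break, one at a time. The optimised structures have a C1-N5 distance of 1.48 Å at the reactant end of the path and a C1-N5 distance of 1.83 Å at the transition state. The forecast of 2.15 Å for C1-N5 was 0.32 Å too long. At the other bridgehead you find an N6-C4 distance of 1.47 Å at the reactant end of the path and an N6-C4 distance of 1.79 Å at the transition state. The forecast of 2.02 Å for N6-C4 was 0.23 Å too long.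

Lengths are one measure, and bonding is another. Bond orders are Wiberg bond orders in the IAO basis and charges are IAO charges. The two breaking bonds carry a C1-N5 bond order of 0.54 at the transition state and an N6-C4 bond order of 0.59. Inside the ring stand a C1-N7 bond order of 1.26, a C4-N8 bond order of 1.27 and an N8-N7 bond order of 1.54. The departing nitrogen pair has an N5-N6 bond order of 2.34.

How far have the breaking bonds come? C1-N5 has covered 43% of the way to its product bond order, and N6-C4 has covered 40% of the way to its product bond order. The two breaking bonds have made 42% of their change in bond order on average. C1-N5 and N6-C4 are about equally far along at the transition state. As for the course of the reaction, the path runs in one stage, and along the path C1-N5 and N6-C4 change together.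

Where, then, does the transition state lie on the path? The blind forecast that the transition state would be early does not hold: the transition state is central.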